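`CC(=O)/[CH:9]=[N+:4](/C)[O-:3].C[C:5](C)=[CH:2]C(F)(F)F`

What is the barrier of this step, and which numbers can stand under that name?

The ring of atoms in which the bonds change has five members, C9, N4, O3, C2 and C5, and it appears in the reaction `CC(=O)/[CH:9]=[N+:4](/C)[O-:3].C[C:5](C)=[CH:2]C(F)(F)F>>CC(=O)[C@@H:9]1[N:4](C)[O:3][C@@H:2](C(F)(F)F)[C:5]1(C)C`. The step drawn here, read from left to right, is a 1,3-dipolar cycloaddition of a nitrone to an alkene. Two new bonds close the ring: C9-C5 forms and O3-C2 forms. C9-N4 drops to a single bond, and C5-C2 drops to a single bond. The trifluoromethyl group stands on C2, two methyl groups stand on C5, and a carbonyl group stands on C9. The transition state in question is endo, with the carbonyl group on C9 s-trans to the reacting C9-N4 double bond.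

This saddle point is one structure, yet several questions remain open. How high is it? What happens to that height from one kind of energy to the next? What do other levels give on the same geometries? Where does the step lead?

One convention comes first: the setting, unless another is named: electronic energy, ωB97M-V/def2-TZVP//B3LYP-D3(BJ)/def2-SVP, the gas phase, with a barrier measured from the separated molecules. In that setting the step faces a barrier that comes to 17.8 kcal/mol above the separated molecules, in electronic energy at ωB97M-V/def2-TZVP//B3LYP-D3(BJ)/def2-SVP in the gas phase.

Now the kinds of energy, one at a time. With zero-point energy the step shows a barrier that comes to 19.3 kcal/mol above the separated molecules, in electronic energy with zero-point energy at ωB97M-V/def2-TZVP//B3LYP-D3(BJ)/def2-SVP in the gas phase. Enthalpy gives a barrier that comes to 18.6 kcal/mol above the separated molecules, in enthalpy at ωB97M-V/def2-TZVP//B3LYP-D3(BJ)/def2-SVP in the gas phase. Free energy in its harmonic form brings a barrier that comes to 34.0 kcal/mol above the separated molecules, in free energy (harmonic, 1 atm) at ωB97M-V/def2-TZVP//B3LYP-D3(BJ)/def2-SVP in the gas phase.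

The treatment of low modes after Grimme gives each vibration an entropy between that of a harmonic oscillator and that of a free rotor, closer to the rotor the softer the vibration, while zero-point energy and enthalpy stay harmonic. With this treatment the step shows a barrier that comes to 34.2 kcal/mol above the separated molecules, in free energy (low modes after Grimme, 1 atm) at ωB97M-V/def2-TZVP//B3LYP-D3(BJ)/def2-SVP in the gas phase.

The standard state is the next thing to vary. The harmonic treatment then gives a barrier that comes to 32.2 kcal/mol above the separated molecules, in free energy (harmonic, 1 M) at ωB97M-V/def2-TZVP//B3LYP-D3(BJ)/def2-SVP in the gas phase, and the treatment after Grimme gives a barrier that comes to 32.3 kcal/mol above the separated molecules, in free energy (low modes after Grimme, 1 M) at ωB97M-V/def2-TZVP//B3LYP-D3(BJ)/def2-SVP in the gas phase.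

The level of theory is the remaining choice. Side by side, on the geometries optimised at B3LYP-D3(BJ)/def2-SVP, the saddle point's and those of the minima on both sides, the barrier in electronic energy above the separated molecules in the gas phase comes to 11.6 kcal/mol at B3LYP-D3(BJ)/def2-SVP, 18.9 kcal/mol at M06-2X/def2-TZVP, 13.6 kcal/mol at ωB97X-D/def2-SVP, 20.9 kcal/mol at ωB97X-D/def2-TZVP and 17.8 kcal/mol at ωB97M-V/def2-TZVP. Taken level by level, with B3LYP-D3(BJ)/def2-SVP as the reference, M06-2X/def2-TZVP//B3LYP-D3(BJ)/def2-SVP gives a barrier, counted from the separated molecules, that is 7.3 kcal/mol higher, in electronic energy in the gas phase. In the same way, with B3LYP-D3(BJ)/def2-SVP as the reference, ωB97X-D/def2-SVP//B3LYP-D3(BJ)/def2-SVP gives a barrier, counted from the separated molecules, that is 2.0 kcal/mol higher, in electronic energy in the gas phase. Likewise, with B3LYP-D3(BJ)/def2-SVP as the reference, ωB97X-D/def2-TZVP//B3LYP-D3(BJ)/def2-SVP gives a barrier, counted from the separated molecules, that is 9.3 kcal/mol higher, in electronic energy in the gas phase.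

The step ends with a reaction energy of -18.5 kcal/mol between the minima at the two ends of the path, in electronic energy at ωB97M-V/def2-TZVP//B3LYP-D3(BJ)/def2-SVP in the gas phase. The geometry's own level has a reaction energy of -10.1 kcal/mol between the minima at the two ends of the path, in electronic energy at B3LYP-D3(BJ)/def2-SVP in the gas phase.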